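The bonds to make, reading the drawing `[CH2:4]=[N+:6]=[N-:9].C[C:8]#[C:1]c1c(F)c(F)c(F)c(F)c1F>>C[C:8]1=[C:1](c2c(F)c(F)c(F)c(F)c2F)[CH2:4][N:6]=[N:9]1`, are C4-C1 and N9-C8. As drawn, from left to right, this step is a 1,3-dipolar cycloaddition of a diazo compound to an alkyne. The diazo compound `[CH2:4]=[N+:6]=[N-:9]` is a chain of three heavy atoms: the methylene carbon C4 with its two hydrogens, the central nitrogen N6 with a formal plus charge, and the end nitrogen N9 with a formal minus charge. The alkyne `C[C:8]#[C:1]c1c(F)c(F)c(F)c(F)c1F` has an internal triple bond, C1-C8, with a different group on each carbon. C8 carries a methyl group. C1 carries a pentafluorophenyl group, a benzene ring with fluorine on each of its five free positions. The two ends of the diazo chain each find a partner on the alkyne: the methylene carbon C4 bonds to C1, the carbon with the fluorinated ring, and the end nitrogen N9 bonds to C8, the carbon with the methyl group. The product `C[C:8]1=[C:1](c2c(F)c(F)c(F)c(F)c2F)[CH2:4][N:6]=[N:9]1` has a new five-membered ring made of C1, C4, N6, N9 and C8. C4-N6 drops to a single bond, and C1-C8, triple in the alkyne, is a double bond in the ring. C1 now bears the fluorinated ring and the ring methylene C4, C8 bears the methyl group and N9, and the formal charges on N6 and N9 are gone.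

Barriers from the complex of the two partners, in electronic energy, in the gas phase, on geometries optimised at B3LYP-D3(BJ)/def2-SVP. This step's barrier is 21.8 kcal/mol at M06-2X/def2-TZVP and 20.8 kcal/mol at ωB97M-V/def2-TZVP: it moves by -1.0 kcal/mol. The moves of 54 steps computed alike in its class have the median -1.5 kcal/mol; eight of ten are found in the span from -2.1 kcal/mol to -1.1 kcal/mol: this step lies over the upper end of that span. For a next step computed alike expect the barrier at ωB97M-V/def2-TZVP within 0.6 kcal/mol of its barrier at M06-2X/def2-TZVP plus the class's median: eight of ten or more of the counted steps lay inside. With nothing added this step's barriers at M06-2X/def2-TZVP and at ωB97M-V/def2-TZVP lie 1.0 kcal/mol apart; the sum with the median, 20.3 kcal/mol, is 0.5 kcal/mol off, within the allowance; that allowance is the span's longer side from the median: a step can lie beyond the end nearer the median and within the allowance. This step does not belong to the 54 steps counted.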